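`Clc1ccccc1/[CH:6]=[CH:2]/[CH2:7][SiH3:4]`

A chlorophenyl ring on C6 and a silyl group on C7 flank the C2-C6 double bond in the reaction as drawn, `Clc1ccccc1/[CH:6]=[CH:2]/[CH2:7][SiH3:4]>>Clc1ccccc1[C@@H:6]([SiH3:4])[CH:2]=[CH2:7]`. As drawn, from left to right, this step is a 1,3-silyl shift of an allylsilane. The reactant holds a chain of three carbons, with C6, C2 and C7 in a row. C6 bears the benzene ring and one hydrogen, and C2 bears one hydrogen. C7 is a methylene carbon that carries the silyl group, whose silicon, Si4, bears three hydrogens. The double bond between C6 and C2 is drawn trans, with the benzene ring on C6 and C7 on C2 on opposite sides of it. The benzene ring has six carbons, and the chlorine stands on the ring carbon next to the one that bears C6. Neither the ring nor the chlorine holds a bond that changes, and neither molecule is drawn with a formal charge. In the reactant, Si4 is two carbons away from C6, with C7 and C2 between them. Four bonds change, all among Si4, C6, C2 and C7. Si4-C7 breaks, and the new bond Si4-C6 forms. Si4 keeps its three hydrogens and exchanges one end of the chain for the other as its carbon partner. Within the chain, C2-C6 drops to a single bond and C7-C2 rises to a double bond. No hydrogen changes its carbon, and reactant and product are isomers. The product has a vinyl group, made up of C2 and C7, on C6, and C7 is now a methylene end with no silicon on it. C6 now bears four different groups, namely the benzene ring, the silyl group, the vinyl group and one hydrogen, and it is drawn as a stereocentre of one configuration. Counted from the reactant at its lowest located minimum; in this class one molecule passes through the saddle point; all at B3LYP-D3(BJ)/def2-SVP in the gas phase, the geometries and harmonic frequencies too. The energy that vibrations keep at absolute zero, the zero-point energy, differs between starting point and saddle point: that difference is added. In electronic energy 47.4 kcal/mol, with zero-point energy 46.3 kcal/mol: this reaction's correction comes to -1.1 kcal/mol. 145 reactions of the class are counted: their median correction is -1.1 kcal/mol, and four of five run from -1.3 kcal/mol to -0.9 kcal/mol. Among these reactions a correction of -1.1 kcal/mol brought the electronic barrier to the one with zero-point energy, within a margin of 0.2 kcal/mol, in at least four cases in five. Here: 46.3 kcal/mol with the median correction, 46.3 kcal/mol by the calculation: 0.0 kcal/mol apart, inside the margin.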